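The bonds that have to be made and broken are read from the labelled reaction `N#C/[CH:5]=[CH:8]\[CH:3]=[CH2:7].N#C[C:9]#[CH:4]>>N#C[C@H:5]1[CH:8]=[CH:3][CH2:7][CH:4]=[C:9]1C#N`. The step drawn here, read from left to right, is a Diels-Alder reaction with an alkyne as the dienophile.

C7-C4 and C5-C9 are the two bonds that form, and the drawn structures show no bond that breaks outright; four further bonds change their order.

The diene is a chain of four carbons, C5, C8, C3 and C7, with one double bond between C5 and C8, a second between C3 and C7, and the single bond C3-C8 joining the two. C7 is a methylene end with two hydrogens. C3 and C8 carry one hydrogen each, and C5 carries one hydrogen and a cyano group. Across the double bond between C5 and C8, that cyano group and C3 stand cis, as drawn.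

The dienophile has the triple bond C4-C9. C4 is the terminal carbon and carries one hydrogen, and C9 carries a second cyano group. Each partner thus has a cyano group on one of its two reacting carbons. The new bond C5-C9 joins the two carbons with cyano groups, and the new bond C7-C4 joins the two without.

Within the diene, C3-C8 rises to a double bond, while C7-C3 drops to a single bond and C8-C5 drops to a single bond. In the dienophile, C4-C9 drops to a double bond. Every hydrogen stays on its carbon, and both cyano groups are drawn unchanged on either side of the arrow. At the saddle point the reacting atoms form a ring of six atoms.

What is new in the product is a six-membered carbon ring. C5 is now a saturated stereocentre bearing its hydrogen and its cyano group, and the two cyano groups stand on the neighbouring ring atoms C5 and C9.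

Both barriers count from the separated molecules, at B3LYP-D3(BJ)/def2-SVP, with geometries and harmonic frequencies of that level, as ideal gases at 298.15 K and 1 atm each; in this class two molecules meet at the saddle point. Added here are the changes in zero-point energy and thermal enthalpy and the entropy term, which is minus the temperature times the change in entropy. A correction of +12.2 kcal/mol leads from 17.3 kcal/mol in electronic energy to 29.5 kcal/mol in free energy. By itself the entropy term is +12.1 kcal/mol: two molecules that moved freely are one unit at the saddle point, and that motion is now vibration. Over 78 counted reactions of the class: a median of +12.2 kcal/mol, +11.3 kcal/mol to +12.6 kcal/mol for four in five; here it lies inside that range. Among these reactions a correction of +12.2 kcal/mol brought the electronic barrier to the one in free energy, within a margin of 0.9 kcal/mol, in at least four cases in five. 17.3 kcal/mol plus 12.2 kcal/mol makes 29.5 kcal/mol; computed: 29.5 kcal/mol; the gap, 0.0 kcal/mol, lies inside the margin.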